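`COC(OC)[C:6]([C:4](C)=[CH2:9])=[N+:3]=[N-:8]`

One bond has to form, C9-N8, and none is drawn as breaking: `COC(OC)[C:6]([C:4](C)=[CH2:9])=[N+:3]=[N-:8]>>COC(OC)[C:6]1=[C:4](C)[CH2:9][N:8]=[N:3]1`. I read the atoms along the chain. C9 is the methylene end of the vinyl part. C4 is its neighbour and carries a methyl group. C6 carries the dimethoxymethyl group and links C4 to the diazo group. N3 is the inner nitrogen of that diazo group, and N8 is its terminal nitrogen. So the chain runs C9, C4, C6, N3, N8, and C9-N8 joins its two ends. The product holds a five-membered ring.

I check the rest of the drawing. C4-C6 rises to a double bond. C9-C4 drops to a single bond, and so does C6-N3. N3-N8 is drawn double on both sides, so I give it no change yet.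

The step drawn here, read from left to right, is a 1,5-electrocyclisation of a vinyldiazo compound to a 3H-pyrazole.

I set my questions now. How far apart are C9 and N8 at the saddle point? How far has the new bond come there? What happens along the rest of the chain? Does either end take on charge as the two meet? How high is the climb, and where does the step end?

I start with the distance. The optimised saddle point shows C9-N8 measuring 2.17 Å at the transition state. The finished ring has C9-N8 measuring 1.47 Å at the product end of the path.

Next I need bond orders and charges, so I fix their meaning. The charges are IAO charges and the bond orders are of Wiberg's kind, in the IAO basis, at B3LYP-D3(BJ)/def2-SVP. C9-N8 stands at 42% of its change in bond order at the transition state. The same structure carries a bond order of 0.47 for C9-N8.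

Now I walk along the chain. The calculation finds a bond order of 1.39 for C4-C6, a bond order of 1.41 for C9-C4 and a bond order of 2.10 for N3-N8. Along the path the bonds change in one stage. I place the structure on the path next. The saddle point is central.

I turn to the two ends and compare each with its starting value. C9 starts with a charge of -0.35 e on C9 at the reactant end of the path, and the saddle point has a charge of -0.35 e on C9 at the transition state. N8 starts with a charge of -0.11 e on N8 at the reactant end of the path, and the saddle point has a charge of -0.10 e on N8 at the transition state.

That leaves the energies. Here the level is ωB97M-V/def2-TZVP//B3LYP-D3(BJ)/def2-SVP in the gas phase, energies are told in free energy (low modes after Grimme, 1 M) and a barrier is measured from the minimum at the reactant end of the path, save where something else is named. The calculation puts the climb at a barrier of 25.8 kcal/mol in free energy (low modes after Grimme, 1 M) above the minimum at the reactant end of the path at ωB97M-V/def2-TZVP//B3LYP-D3(BJ)/def2-SVP in the gas phase. The ring closes with a -11.0 kcal/mol reaction energy in free energy (low modes after Grimme, 1 M) between the minima at the two ends of the path at ωB97M-V/def2-TZVP//B3LYP-D3(BJ)/def2-SVP in the gas phase.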